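On seeing `[H]/[N:8]=[CH:7]/C[C:6](O)([OH:2])[CH:9](C)C` beside `C[CH:9](C)[CH:7](C[C:6](O)=[O:2])[NH2:8]`, the forecaster thought of a group transfer through a six-membered ring. The drawn structures leave no choice about the bookkeeping. C6-C9 breaks and C9-C7 forms, which puts the isopropyl carbon on the former imine carbon. O2-H2 breaks and N8-H2 forms, which puts the hydroxyl hydrogen on nitrogen. C7-N8 drops to a single bond, and C6-O2 rises to a double bond. The ring of reacting atoms counts six members: C9, C6, O2, H2, N8 and C7.

The forecaster reasoned that an alkyl carbon is a poor migrating group, since it has neither a lone pair nor a pi system to support partial bonds on both sides. It therefore expected C9 to sit between C6 and C7 with both carbon-carbon contacts long and weak. The forecaster argued that a migration spanning the intervening methylene would give a ring poorly shaped for overlap, and that the barrier should be that of an uncatalysed alkyl shift. The proton transfer was thought to be the easier part, and the hydrogen was expected to lie between its two partners, somewhat on the oxygen side. The forecaster judged that the product should lie below the reactant. Weighing that against the partly transferred proton, it concluded that the transition state would be central.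

The geometry of the saddle point comes next. The calculation gives lengths of 2.13 Å for C6-C9 and 1.79 Å for O2-H2 and 2.51 Å for C9-C7 and 1.04 Å for N8-H2 at the transition state. For what stands behind these distances, bond orders are Wiberg bond orders in the IAO basis and charges are IAO charges, at B3LYP-D3(BJ)/def2-SVP on the data set's geometries. The two bonds to hydrogen show an O2-H2 bond order of 0.11 at the transition state and an N8-H2 bond order of 0.77. In shares of the change between reactant and product, O2-H2 stands at 88% of its change in bond order, and N8-H2 stands at 84% of its change in bond order. The carbon framework gives a different reading: C6-C9 stands at 53% of its change in bond order, and C9-C7 stands at 21% of its change in bond order. On the two carbon-carbon bonds set side by side: C6-C9 is further along than C9-C7 at the transition state. The two bonds that change in order only show a C7-N8 bond order of 1.55 at the transition state and a C6-O2 bond order of 1.43. The migrating carbon appears as C9 with a charge of -0.24 e, between C6 with a charge of 0.46 e and C7 with a charge of 0.13 e. Over the whole set, on average the four forming and breaking bonds stand at 62% of their change in bond order.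

The energies need a convention: what follows is electronic energy at B3LYP-D3/TZVP in the gas phase wherever nothing else is named, with each barrier counted from the reactant as the data set optimised it on its own. The RGD1 data set gives the energies, at B3LYP-D3/TZVP; ours, on the set's geometries, are the bond orders and charges, at B3LYP-D3(BJ)/def2-SVP; the set assigned the saddle point to this reaction with a trained classifier, and it reports no path followed from it at a DFT level. The data set lists this step in the opposite direction: the side told here as the reactant is the one that it lists as the product, and the barrier told here is counted from the data set's own energies of the saddle point and of that side. For the climb the calculation gives a barrier of 54.9 kcal/mol in electronic energy at B3LYP-D3/TZVP in the gas phase (above the reactant as the data set optimised it on its own). Between the two sides it gives a reaction energy of -22.0 kcal/mol in electronic energy at B3LYP-D3/TZVP in the gas phase (between the molecules of the two sides, each as the data set optimised it on its own). The way back carries a reverse barrier of 76.9 kcal/mol in electronic energy at B3LYP-D3/TZVP in the gas phase (above the product as the data set optimised it on its own).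

What this does and does not show should be kept apart. The numbers describe one saddle point and the two sides assigned to it, and nothing between them. The verdicts can be taken item by item. On the barrier: the blind forecast of 55.0 kcal/mol for the barrier in electronic energy at B3LYP-D3/TZVP in the gas phase (above the reactant as the data set optimised it on its own) was 0.1 kcal/mol too high, which counts as a hit. On the breaking bond to hydrogen: the blind forecast of 1.15 Å for O2-H2 at the transition state was 0.64 Å too short. On the forming carbon-carbon bond: the forecast of 2.25 Å for C9-C7 was 0.26 Å too short. On the character of the saddle point: the blind forecast that the transition state would be central does not hold: the saddle point is late.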